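I start with what is drawn. The reactant `C/[CH:3]=[CH:5]/[CH2:7][CH2:8]/[CH:9]=[CH:4]/[N+](=O)[O-]` is an open chain with two double bonds. C3 carries a methyl group. C4 carries the nitro group. Between the two alkenes sit the two methylene carbons, C7 and C8, joined by a single bond.

Now the product, `C[C@@H:3]([CH:5]=[CH2:7])[C@@H:4]([N+](=O)[O-])[CH:9]=[CH2:8]`. C3-C4 forms. C7-C8 breaks. C5-C7 rises to a double bond, and C8-C9 rises to a double bond as well. C3-C5 drops to a single bond, and C9-C4 drops to a single bond. The reacting atoms are C3, C5, C7, C8, C9 and C4, a ring of six atoms at the transition state, and its shape is a chair. Methyl and nitro end up on neighbouring carbons, each next to a vinyl group.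

How high is the climb? The forecaster reasoned that the nitro group would give up part of its conjugation with the alkene as C4 turns tetrahedral. It thought that the character developing at the allylic positions would be stabilised in return. The forecaster argued that polarised ends should ease a shift of this kind, and that the methyl group should add a small help from the other end. The barrier was expected to lie somewhat below that of the unsubstituted parent diene.

What about the energy of the reaction? The forecaster reasoned that two internal alkenes would become two terminal ones, and that the nitro group would no longer be conjugated. It expected both changes to cost energy, so the product should lie above the reactant.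

I need a convention before any energy: the level is ωB97M-V/def2-TZVP//B3LYP-D3(BJ)/def2-SVP in the gas phase and the energies are given in electronic energy, unless something else is named; a barrier is counted from the reactant at its lowest located minimum. For this saddle point the calculation finds a barrier in electronic energy above the reactant at its lowest located minimum at ωB97M-V/def2-TZVP//B3LYP-D3(BJ)/def2-SVP in the gas phase that comes to 37.3 kcal/mol. The blind forecast of 28.0 kcal/mol for the barrier in electronic energy above the reactant at its lowest located minimum at ωB97M-V/def2-TZVP//B3LYP-D3(BJ)/def2-SVP in the gas phase came out 9.3 kcal/mol too low. The two sides of the step come next, with a reaction energy in electronic energy between the separate, relaxed molecules of the two sides at ωB97M-V/def2-TZVP//B3LYP-D3(BJ)/def2-SVP in the gas phase that comes to 1.2 kcal/mol. On that quantity, the blind forecast of 6.0 kcal/mol for the reaction energy in electronic energy between the separate, relaxed molecules of the two sides at ωB97M-V/def2-TZVP//B3LYP-D3(BJ)/def2-SVP in the gas phase came out 4.8 kcal/mol too high.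

I move to the starting point of the count. Following the path back from the saddle point, I get a barrier in electronic energy above the minimum at the reactant end of the path at ωB97M-V/def2-TZVP//B3LYP-D3(BJ)/def2-SVP in the gas phase that comes to 37.3 kcal/mol.

Then the level, on the same geometries: with the saddle point and the minima on both sides kept as optimised at B3LYP-D3(BJ)/def2-SVP, the barrier in electronic energy above the reactant at its lowest located minimum in the gas phase comes to 30.4 kcal/mol at B3LYP-D3(BJ)/def2-SVP, 37.7 kcal/mol at ωB97X-D/6-311+G(d,p), 38.0 kcal/mol at ωB97X-D/def2-SVP, 38.6 kcal/mol at ωB97X-D/def2-TZVP and 37.3 kcal/mol at ωB97M-V/def2-TZVP. One shift I note separately: in electronic energy in the gas phase, the change from B3LYP-D3(BJ)/def2-SVP to ωB97X-D/def2-TZVP//B3LYP-D3(BJ)/def2-SVP raises the barrier, counted from the reactant at its lowest located minimum, by 8.2 kcal/mol.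

The medium is my final check. For acetonitrile, going from the gas phase to the SMD (solvation model based on density) continuum model of acetonitrile at B3LYP-D3(BJ)/def2-SVP, in electronic energy, moves the barrier, counted from the reactant at its lowest located minimum, by 0.6 kcal/mol, which counts as about the same. For toluene, going from the gas phase to the SMD (solvation model based on density) continuum model of toluene at B3LYP-D3(BJ)/def2-SVP, in electronic energy, raises the barrier, counted from the reactant at its lowest located minimum, by 1.1 kcal/mol.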